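A: Begin with what the forecaster could see. It had the two drawn structures, the list of bonds that change, the method and the medium. It had no energy, no length and no bond order from the calculation.

B: And the structures themselves?

A: The reactant is `C1C[CH2:3][N:6]=[CH:2]O1`, a ring of six atoms with an imine nitrogen N6 between the methylene carbon C3 and the carbon C2, which also carries the ring oxygen. The product is `C1C[CH-:3][NH:6][CH:2]=[O+]1`. The hydrogen H3 moves from C3 to its neighbour N6: C3-H3 breaks and N6-H3 forms. As drawn, C2-N6 drops to a single bond, the bond from C2 to the ring oxygen rises to a double bond, and C3 ends with a negative formal charge and the ring oxygen with a positive one. The reacting atoms C3, H3 and N6 make a ring of three atoms at the transition state.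

B: How did the forecaster get from that to a barrier?

A: The forecaster reasoned that the carbanion carbon would have nothing beside it to steady the charge except the ring nitrogen. It expected the product to lie high above the reactant, and it expected the barrier to exceed that gap by the cost of the three-centre arrangement. The forecaster judged that a shift of hydrogen between neighbouring atoms would be costly in itself, with poor overlap in the tight triangle. It also thought that the imine double bond would have to give way while the hydrogen moves.

B: And the geometry?

A: The forecaster argued that a step so strongly uphill should have a transition state that looks like the product. It expected the old bond to carbon to be considerably stretched, and it expected the new bond to nitrogen to be fairly short already. The hydrogen should then stand slightly closer to nitrogen than to carbon.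

B: Now the calculation. Where does the hydrogen sit?

A: The saddle point shows 1.14 Å for N6-H3 and 1.48 Å for C3-H3 at the transition state. For reference, the calculation gives C3-H3 measuring 1.10 Å at the reactant end of the path and N6-H3 measuring 1.02 Å at the product end of the path.

B: What about bond orders?

A: A convention comes with them: by bond order is meant the Wiberg bond order in the IAO basis, by charge the IAO charge, at B3LYP-D3(BJ)/def2-SVP. The calculation gives a bond order of 0.57 for N6-H3 at the transition state and a bond order of 0.30 for C3-H3. On progress, on average the two forming and breaking bonds stand at 66% of their change in bond order. As for the pair, at the transition state, C3-H3 and N6-H3 are about equally far along, and along the path the bonds change in one stage.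

B: Does the imine bond take part?

A: The calculation gives a bond order of 1.52 for C2-N6 at the transition state.

B: And the charges on the triangle?

A: On the carbon the calculation finds a charge of -0.14 e on C3 at the reactant end of the path and a charge of -0.26 e on C3 at the transition state. The migrating hydrogen carries a charge of 0.14 e on H3 at the reactant end of the path and a charge of 0.30 e on H3 at the transition state.

B: How high is the climb?

A: The convention for energies: energies are given in electronic energy at ωB97M-V/def2-TZVP//B3LYP-D3(BJ)/def2-SVP in the gas phase, unless something else is named, and a barrier is counted from the minimum at the reactant end of the path. The calculation gives a barrier of 78.9 kcal/mol in electronic energy above the minimum at the reactant end of the path at ωB97M-V/def2-TZVP//B3LYP-D3(BJ)/def2-SVP in the gas phase. For the step as a whole it gives a reaction energy of 47.3 kcal/mol in electronic energy between the minima at the two ends of the path at ωB97M-V/def2-TZVP//B3LYP-D3(BJ)/def2-SVP in the gas phase.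

B: Then the guesses, one by one. The position of the saddle point?

A: The blind forecast that the transition state would be late holds: the transition state is late.

B: The bond to nitrogen?

A: The blind forecast of 1.28 Å for N6-H3 at the transition state came out 0.14 Å too long, which counts as a hit.

B: The bond to carbon?

A: The forecast of 1.38 Å for C3-H3 came out 0.10 Å too short, which counts as a hit.

B: And the energy?

A: On the height, the blind forecast of 68.0 kcal/mol for the barrier in electronic energy above the minimum at the reactant end of the path at ωB97M-V/def2-TZVP//B3LYP-D3(BJ)/def2-SVP in the gas phase came out 10.9 kcal/mol too low.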